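Two small molecules meet here: the azide `C[N:1]=[N+:2]=[N-:8]` and the alkene `C/[CH:5]=[CH:7]/[N+](=O)[O-]`. On the azide, a methyl group sits on N1, N2 stands in the middle of the chain, and N8 is the bare terminal nitrogen. On the alkene, C5 carries a methyl group and C7 carries the nitro group, and the two groups lie trans across the double bond.

Which bonds have to form? Each end of the azide chain has to bond to one alkene carbon, so a ring of five atoms closes. That can happen in two ways. In one, N1 bonds to C5 and N8 bonds to C7, as in `C[N:1]=[N+:2]=[N-:8].C/[CH:5]=[CH:7]/[N+](=O)[O-]>>C[N:1]1[N:2]=[N:8][C@@H:7]([N+](=O)[O-])[C@@H:5]1C`. This is the path with the nitro-bearing carbon at the terminal nitrogen. In the other, N1 bonds to C7 and N8 bonds to C5, as in `C[N:1]=[N+:2]=[N-:8].C/[CH:5]=[CH:7]/[N+](=O)[O-]>>C[N:1]1[N:2]=[N:8][C@@H:5](C)[C@@H:7]1[N+](=O)[O-]`. This is the path with the nitro-bearing carbon at the substituted nitrogen. Each path forms two new carbon-nitrogen bonds. On each, C5-C7 drops to a single bond and N1-N2 drops to a single bond. The two paths part only over which nitrogen goes to which carbon.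

Which pairing should come with the smaller barrier? The forecaster reasoned that the filled orbital of the azide would act on the empty orbital of the alkene. It reasoned that the empty orbital would have its largest lobe on C5. The forecaster mistakenly thought that the filled orbital would have its largest lobe on N8, though in an azide that lobe is on the substituted nitrogen, here N1. On that mistaken premise, large lobe on large lobe would pair N8 with C5 and N1 with C7. The forecaster argued that the other pairing would bring the two methyl-bearing atoms N1 and C5 into one new bond. The forecaster expected that the path with the nitro-bearing carbon at the substituted nitrogen would have the lower barrier. It guessed a size for the gap between the two barriers too.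

Unless something else is named, an energy here is an electronic energy at ωB97M-V/def2-TZVP on geometries from B3LYP-D3(BJ)/def2-SVP in the gas phase and a barrier is counted from the separated molecules. The blind forecast that the nitro-bearing carbon at substituted nitrogen path would have the lower barrier does not hold: the barrier in electronic energy above the separated molecules at ωB97M-V/def2-TZVP//B3LYP-D3(BJ)/def2-SVP in the gas phase on the nitro-bearing carbon at substituted nitrogen path, 17.3 kcal/mol, is higher than that on the nitro-bearing carbon at terminal nitrogen path, 15.2 kcal/mol. As for the size of the gap, the blind forecast of 3.0 kcal/mol for the gap by which the nitro-bearing carbon at substituted nitrogen path would lie below the other, both barriers taken in electronic energy above the separated molecules at ωB97M-V/def2-TZVP//B3LYP-D3(BJ)/def2-SVP in the gas phase, came out 5.1 kcal/mol too large.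

How wide is the gap between the two paths? In the calculation, the barrier in electronic energy above the separated molecules at ωB97M-V/def2-TZVP//B3LYP-D3(BJ)/def2-SVP in the gas phase of the nitro-bearing carbon at substituted nitrogen path lies 2.1 kcal/mol above that of the nitro-bearing carbon at terminal nitrogen path. The nitro-bearing carbon at terminal nitrogen path is favoured over the nitro-bearing carbon at substituted nitrogen path, of the paths computed.

How far have the new bonds come at each saddle point? At each transition state the reacting atoms form a ring of five atoms. The bond orders are of Wiberg's kind, in the IAO basis and the charges are IAO charges, at B3LYP-D3(BJ)/def2-SVP. The transition state is early in both paths. For the pairing of N1 with C5 and N8 with C7, N1-C5 has made 42% of its change in bond order at the transition state of the nitro-bearing carbon at terminal nitrogen path, and N8-C7 has made 30% of its change in bond order. For the pairing of N1 with C7 and N8 with C5, N1-C7 has made 32% of its change in bond order at the transition state of the nitro-bearing carbon at substituted nitrogen path, and N8-C5 has made 42% of its change in bond order.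

What do the charges on the azide ends show? At the substituted end, the charge on N1 at the transition state of the nitro-bearing carbon at terminal nitrogen path, -0.17 e, and that at the transition state of the nitro-bearing carbon at substituted nitrogen path, -0.17 e, are about the same. At the terminal end, the charge on N8 at the transition state of the nitro-bearing carbon at substituted nitrogen path, -0.16 e, is more negative than that at the transition state of the nitro-bearing carbon at terminal nitrogen path, -0.13 e.

The alkene carbons come next. The path with the nitro-bearing carbon at the terminal nitrogen shows a charge of -0.06 e on C5 at the transition state of the nitro-bearing carbon at terminal nitrogen path beside a charge of -0.15 e on C7. The path with the nitro-bearing carbon at the substituted nitrogen shows a charge of -0.09 e on C7 at the transition state of the nitro-bearing carbon at substituted nitrogen path beside a charge of -0.10 e on C5.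

What of the two ends of each reaction, the starting molecules and the ring? The calculation compares them too: the reaction energy in electronic energy between the separate, relaxed molecules of the two sides at ωB97M-V/def2-TZVP//B3LYP-D3(BJ)/def2-SVP in the gas phase on the nitro-bearing carbon at terminal nitrogen path, -29.2 kcal/mol, is higher than that on the nitro-bearing carbon at substituted nitrogen path, -33.0 kcal/mol.

One more question remains: how do the two barriers stand at the level that supplied the geometries? There, the barrier in electronic energy above the separated molecules at B3LYP-D3(BJ)/def2-SVP in the gas phase on the nitro-bearing carbon at substituted nitrogen path, 11.6 kcal/mol, is higher than that on the nitro-bearing carbon at terminal nitrogen path, 10.4 kcal/mol.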